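What happens to the bonds in `CC[C:5](=[O:7])/[CH:1]=[C:4](/C)[O:6][C:9](=O)C1CC1>>CC/[C:5]([O:7][C:9](=O)C1CC1)=[CH:1]/[C:4](C)=[O:6]`, and how high is the barrier of this step?

O7-C9 has to form and O6-C9 has to break, and these two are the whole of the making and breaking. Four further bonds change order, and the drawn structures show which. In the reactant, C5 is a ketone carbon: it bears the ethyl group, a double bond to O7 and a single bond to C1. C1 bears one hydrogen and has a double bond to C4. C4 bears the methyl group and O6, and O6 links C4 to C9. C9 is the carbonyl carbon of the cyclopropanecarbonyl group, so the reactant is an enol ester with a ketone at the other end of its chain. The atoms O7, C5, C1, C4 and O6 make a chain of five with an oxygen at each end, and the acyl group has to pass from one of these oxygens to the other.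

In the product, C9 is bonded to O7. C5-C1 rises to a double bond and C4-O6 rises to a double bond, while O7-C5 drops to a single bond and C1-C4 drops to a single bond. C4 is now the ketone carbon, with the methyl group and a double bond to O6, and C5 is the enol ester carbon, with the ethyl group and O7. The ethyl and methyl groups stay on their carbons and C1 keeps its hydrogen. The carbonyl oxygen stays double bonded to C9, and the three-membered ring stays as drawn. No atom carries a formal charge in either structure. What remains is how high the barrier of this acyl transfer is.

Each number in a solvent rests on single points at the gas-phase geometries, in electronic energy at B3LYP-D3(BJ)/def2-SVP, and is set against the gas phase; the barrier is counted from the minimum at the reactant end of the path; up to 0.5 kcal/mol counts as about the same. The calculation gives the transfer from O6 to O7 a barrier of 14.3 kcal/mol in the gas phase. For acetonitrile, the conductor-like model raises the barrier by 0.2 kcal/mol; SMD lowers it by 0.1 kcal/mol: both count as about the same as in the gas phase. For toluene, the conductor-like model raises the barrier by 0.1 kcal/mol; SMD lowers it by 0.2 kcal/mol: both count as about the same as in the gas phase. In the conductor-like model the barrier comes out about the same in acetonitrile and in toluene: 0.1 kcal/mol apart. Charges are IAO charges. The labelled atoms are, as drawn, C1, C4, C5, O6, O7 and C9: at them O7-C9 forms, O6-C9 breaks, C5-C1 and C4-O6 rise to double bonds, and O7-C5 and C1-C4 drop to single bonds. Signs aside, the labelled atoms bear 0.13 e more charge at the transition state than at the reactant end of the path. Of every 100 steps computed alike whose labelled atoms bear over 0.10 e more charge, signs aside, at the transition state, acetonitrile in the conductor-like model lowers the barrier in 64, leaves it about the same in 20 and raises it in 16: this step is one of the 20 with about the same barrier; in SMD acetonitrile leaves this step's barrier about the same.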